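A: The forecaster saw the drawn structures, the list of bonds that change, the level and the medium. It saw no energy, no length and no bond order from the calculation.

B: Then start with what the drawing shows.

A: The reactant is `CC(=O)C(N)CO`, labelled `C[C:9](=O)[CH:8](N)[CH2:3][OH:4]`. C8 bears the amino group, the acetyl carbon C9 and the methylene carbon C3, and C3 bears the hydroxyl oxygen O4. The products are `[CH2:3]=[CH:8]N` and `C[C:9](=O)[OH:4]`. C9-O4 forms. C8-C9 breaks, and C3-O4 breaks as well. C8-C3 rises to a double bond. The hydrogen on O4 stays where it is.

B: And the reacting atoms?

A: C9, C8, C3 and O4 form a ring of four atoms at the transition state.

B: What did the forecaster reason about the barrier?

A: The forecaster reasoned that overlap around such a ring would be poor. It reasoned that two sigma bonds should have to loosen while the new carbon-oxygen bond and the new pi bond were still undeveloped. The forecaster thought the amino group could give some help through the emerging pi bond. It expected no help from a proton transfer.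

B: And the geometry?

A: The forecaster expected both partial bonds to oxygen to be long and roughly balanced. It reasoned that addition to a carbonyl should be advanced when the carbon-carbon bond starts to go, so it guessed the forming bond would be the shorter of the two. The forecaster pictured a transition state in the middle of the path.

B: Now the computed geometry. Where does the forming bond stand?

A: The optimised saddle point has C9-O4 measuring 1.61 Å at the transition state, against C9-O4 measuring 1.34 Å at the product end of the path. On this distance, the blind forecast of 1.85 Å for C9-O4 at the transition state came out 0.24 Å too long.

B: And the oxygen's old bond?

A: It starts as C3-O4 measuring 1.40 Å at the reactant end of the path, and the saddle point shows C3-O4 measuring 1.93 Å at the transition state. The forecast of 1.95 Å for C3-O4 came out 0.02 Å too long, which counts as a hit.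

B: The carbon-carbon bond?

A: The calculation finds C8-C9 measuring 1.54 Å at the reactant end of the path and C8-C9 measuring 1.91 Å at the transition state. The vibrational analysis yields a single imaginary frequency of 726i cm-1.

B: How far have the bonds come?

A: A convention comes before that: charges are IAO charges and bond orders are Wiberg bond orders in the IAO basis, at B3LYP-D3(BJ)/def2-SVP. By that count C9-O4 stands at 58% of its change in bond order at the transition state, and C3-O4 stands at 61% of its change in bond order. For the third bond, C8-C9 stands at 49% of its change in bond order. Over all of them, on average the three forming and breaking bonds stand at 56% of their change in bond order. As to where the saddle point lies, the blind forecast that the transition state would be central holds: the transition state is central.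

B: How high is it?

A: For the energies, what follows is electronic energy at ωB97M-V/def2-TZVP on geometries from B3LYP-D3(BJ)/def2-SVP in the gas phase wherever nothing else is named, with each barrier counted from the minimum at the reactant end of the path. The other functional puts the climb at a barrier in electronic energy above the minimum at the reactant end of the path at M06-2X/def2-TZVP//B3LYP-D3(BJ)/def2-SVP in the gas phase that comes to 66.8 kcal/mol. The step as a whole has a reaction energy of -2.9 kcal/mol in electronic energy between the minima at the two ends of the path at ωB97M-V/def2-TZVP//B3LYP-D3(BJ)/def2-SVP in the gas phase. The climb itself is a barrier in electronic energy above the minimum at the reactant end of the path at ωB97M-V/def2-TZVP//B3LYP-D3(BJ)/def2-SVP in the gas phase that comes to 64.4 kcal/mol. Against that value, the blind forecast of 58.0 kcal/mol for the barrier in electronic energy above the minimum at the reactant end of the path at ωB97M-V/def2-TZVP//B3LYP-D3(BJ)/def2-SVP in the gas phase came out 6.4 kcal/mol too low.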